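In `CC(=O)[N-:6]/[N+:3](C)=[N:2]/C1CC1.C[CH:1]=[CH2:4]>>CC(=O)[N:6]1[N:3](C)[N:2](C2CC2)[CH2:4][C@@H:1]1C`, the acetyl group sits on N6, a methyl group on N3, the cyclopropyl group on N2 and a second methyl group on C1, while C4 is a methylene end. The step drawn here, read from left to right, is a 1,3-dipolar cycloaddition of an azimine to an alkene.

The azimine `CC(=O)[N-:6]/[N+:3](C)=[N:2]/C1CC1` is an open chain of three nitrogen atoms, with a formal negative charge on N6, a formal positive charge on N3 and a double bond between N3 and N2. Its partner `C[CH:1]=[CH2:4]` is propene, with the double bond between C1 and C4. The product `CC(=O)[N:6]1[N:3](C)[N:2](C2CC2)[CH2:4][C@@H:1]1C` is a triazolidine, a saturated five-membered ring of three nitrogen atoms and two carbon atoms, and it carries no formal charge. Two bonds form: N2-C4 closes one side of the ring and N6-C1 closes the other. N2-N3 drops to a single bond, and C4-C1 drops to a single bond. N2 now has three single bonds, to N3, to C4 and to the cyclopropyl group. C1 is a stereocentre in the product, drawn with one configuration, and it holds one hydrogen.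

Only the level of the energy changes: the geometries are those of B3LYP-D3(BJ)/def2-SVP; the comparison is of electronic energies in the gas phase; by reaction energy is meant the difference between the separate, relaxed molecules of the two sides. From B3LYP/def2-SVP to B3LYP-D3(BJ)/def2-SVP this step's reaction energy goes from -39.7 kcal/mol to -49.3 kcal/mol; that is a shift of -9.6 kcal/mol. For this class (232 counted steps), shifts run from -10.9 kcal/mol to -7.8 kcal/mol in eight cases of ten, with a median of -9.4 kcal/mol; among those counted, this step lies inside that span. As to a further step of the class, take 9.4 kcal/mol off the value at B3LYP/def2-SVP, and the result estimates its reaction energy at B3LYP-D3(BJ)/def2-SVP, give or take 1.6 kcal/mol, as far as that span reaches from the median; what the margin covers is the shift's spread among the counted steps, not the error of either level. This step by the rule: -39.7 kcal/mol less 9.4 kcal/mol comes to -49.1 kcal/mol; the calculation at B3LYP-D3(BJ)/def2-SVP has -49.3 kcal/mol, 0.2 kcal/mol away, inside the margin.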